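`CN(C)C(=O)[C:6]1=[CH:2][CH2:3][C:8](C)=[CH:7][CH2:1]1`

The ring on the left carries a dimethylamide group on C6, beside the methylene carbon C1, and a methyl group on C8, beside the methylene carbon C3: `CN(C)C(=O)[C:6]1=[CH:2][CH2:3][C:8](C)=[CH:7][CH2:1]1>>CN(C)C(=O)[c:6]1[cH:1][cH:7][c:8](C)[cH:3][cH:2]1.[H][H]`. As drawn, from left to right, this step is a loss of dihydrogen from a cyclohexa-1,4-diene to an arene.

The left side is one molecule, a six-membered ring with two double bonds and with C1 and C3 across the ring from each other. The right side is two molecules: the arene, a benzene ring with its two groups para to each other, and dihydrogen. Each methylene carbon carries two hydrogens on the left, and one of each pair is the hydrogen that leaves: H1 on C1 and H3 on C3. The C1-H1 bond breaks and the C3-H3 bond breaks. The one new bond is H1-H3, between two hydrogens that start on separate carbons. In the ring, C1-C6, C1-C7, C3-C2 and C8-C3 are drawn single on the left, and each gains double-bond character in the arene. C2-C6 and C7-C8 are drawn double on the left and are ring bonds of the arene on the right. C1 and C3 are each a ring carbon with one hydrogen on the right, and neither carries a group.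

Everything here is at B3LYP-D3(BJ)/def2-SVP in the gas phase, the geometries and harmonic frequencies too; each reaction energy is the difference between the separate, relaxed molecules of the two sides: what the product side has, less what the reactant side has; throughout this class one molecule becomes two; free energies are for ideal gases at 298.15 K, each species at 1 atm. For this step the calculation gives a reaction energy of 0.4 kcal/mol in electronic energy and of -14.5 kcal/mol in free energy: its correction is -14.9 kcal/mol. By itself the entropy term is -9.2 kcal/mol: each of the two products has translation and rotation of its own, where the one reactant had a single share; the remaining -5.7 kcal/mol of the correction comes from zero-point energy and thermal enthalpy. Across all classes, over 8,144 computed steps in which one molecule becomes two (none larger than 24 non-hydrogen atoms), the corrections centre on a median of -15.1 kcal/mol, with four in five between -17.1 kcal/mol and -13.3 kcal/mol; without a class to go by, the estimate is the electronic reaction energy less 15.1 kcal/mol, give or take 2.0 kcal/mol. The margin is too narrow for some kinds of splitting, though, which take off about 18 kcal/mol. Among 117 counted steps of this class the median correction is -13.8 kcal/mol; -15.3 kcal/mol to -13.3 kcal/mol holds four in five; this step's own correction lies inside that range. With the class known, take 13.8 kcal/mol off a further step's electronic reaction energy to get the one in free energy, with a margin of 1.5 kcal/mol, as far as that range reaches from the median; both margins are on the correction between the two kinds of energy, neither on the level's own error. For this step the coarser estimate is -14.7 kcal/mol, the computed value -14.5 kcal/mol: 0.2 kcal/mol away, inside the coarser rule's margin of 2.0 kcal/mol. The class's rule yields 0.4 kcal/mol less 13.8 kcal/mol, that is -13.4 kcal/mol, and leaves 1.1 kcal/mol to the computed -14.5 kcal/mol: inside the class's margin of 1.5 kcal/mol; of the two the rule by the count of molecules lands nearer.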